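`C/[C:2](=[NH+:3]/[CH2-:7])[CH2:4][C:6](=O)O`

Making C7-C6 and breaking C6-C4 is the task in the step `C/[C:2](=[NH+:3]/[CH2-:7])[CH2:4][C:6](=O)O>>C[C:2]([NH:3][CH2:7][C:6](=O)O)=[CH2:4]`, and the question is what its barrier comes to in two kinds of calculation on one set of geometries, where it stands among its class, and what to allow for on a next step of that class. A carbon-carbon bond forms, a carbon-carbon bond breaks, a carbon-carbon single bond becomes a double bond and a carbon-nitrogen double bond becomes a single bond: this step and the other members of its class, steps that start from one molecule, taken from a public data set and computed anew, share this pattern of bonds. For the class it counts which bonds change and which of them share an atom, nothing else in the molecule; no member has more than 9 non-hydrogen atoms. The reactant is an open-chain molecule with formal charges on two neighbouring atoms. C7 is a methylene carbon with the negative formal charge, singly bonded to N3, which holds one hydrogen and the positive formal charge. N3 is double-bonded to C2, and C2 carries a methyl group and the methylene carbon C4. C4 holds C6, the carbon of a carboxylic acid group. The atoms C7, N3, C2 and C4 make a chain, with C6 attached at the C4 end. In the step, C7-C6 forms and C6-C4 breaks, and C2-C4 rises to a double bond. The product has no formal charges: N3 is a neutral amine nitrogen with one hydrogen, C7 is a methylene carbon between N3 and the carboxylic acid group, and C4 is the end of a new carbon-carbon double bond.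

Geometries from B3LYP-D3(BJ)/def2-SVP; on them electronic energies in the gas phase, barriers from the minimum at the reactant end of the path. The barrier of this step: 15.5 kcal/mol at B3LYP/def2-SVP; 15.0 kcal/mol at B3LYP-D3(BJ)/def2-SVP; the move, -0.5 kcal/mol. Among the 38 steps of its class computed alike the median move is -1.3 kcal/mol; between -2.1 kcal/mol and -0.4 kcal/mol lie eight of ten: this step lies inside that span. For a next step computed alike expect the barrier at B3LYP-D3(BJ)/def2-SVP within 0.9 kcal/mol of its barrier at B3LYP/def2-SVP plus the class's median: of the steps counted, eight of ten or more bear that out. This step's own barriers, 15.5 kcal/mol at B3LYP/def2-SVP and 15.0 kcal/mol at B3LYP-D3(BJ)/def2-SVP, differ by 0.5 kcal/mol; with the median added the sum reads 14.2 kcal/mol and misses by 0.8 kcal/mol: within the allowance; on this step the median added makes the miss larger, not smaller. This step is itself among the 38 steps counted.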